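`CC(C)O[C@H:4]1[CH:8]=[CH:3][CH2:6][S:1]1(=O)=O`

Two bonds have to break in this step, C4-S1 and C6-S1, and both belong to the sulfur atom S1. The reactant `CC(C)O[C@H:4]1[CH:8]=[CH:3][CH2:6][S:1]1(=O)=O` is a five-membered ring in which the sulfur carries two oxygens, and an isopropoxy group stands on C4, the ring carbon bonded to S1 and to C8. When the two bonds to sulfur are gone, S1 leaves with its oxygens as sulfur dioxide, `O=S=O`, and the four carbons stay linked as the open chain `[CH2:6]=[CH:3]/[CH:8]=[CH:4]\OC(C)C`. C4-C8 and C3-C6 are drawn as single bonds in the ring, and each rises to a double bond in the chain, while C8-C3 drops to a single bond. The whole change is `CC(C)O[C@H:4]1[CH:8]=[CH:3][CH2:6][S:1]1(=O)=O>>CC(C)O/[CH:4]=[CH:8]\[CH:3]=[CH2:6].O=[S:1]=O`.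

How high is the saddle point of this step, and from which point on the energy surface is that height counted? How does the number respond when the same structures are taken to other levels? The drawing of the ring answers neither question, and each needs a calculation.

Any height needs a convention: unless something else is named, an energy here is an electronic energy at ωB97M-V/def2-TZVP on geometries from B3LYP-D3(BJ)/def2-SVP in the gas phase, and a barrier is counted from the reactant at its lowest located minimum. The calculation arrives at a 26.5 kcal/mol barrier in electronic energy above the reactant at its lowest located minimum at ωB97M-V/def2-TZVP//B3LYP-D3(BJ)/def2-SVP in the gas phase.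

The reactant is one molecule, so there are no separated partners and no complex of two partners to choose between. A second starting point does exist, though: the minimum found at the reactant end of the path through the saddle point. Here the step has a 27.6 kcal/mol barrier in electronic energy above the minimum at the reactant end of the path at ωB97M-V/def2-TZVP//B3LYP-D3(BJ)/def2-SVP in the gas phase. Both figures belong to one and the same saddle point, and what differs between them is the place where the count begins.

Now the level of theory. With the saddle point and the minima on both sides kept as optimised at B3LYP-D3(BJ)/def2-SVP, the barrier in electronic energy above the reactant at its lowest located minimum in the gas phase comes to 13.8 kcal/mol at B3LYP-D3(BJ)/def2-SVP, 16.3 kcal/mol at B3LYP/6-31G(d), 19.5 kcal/mol at PBE0-D3(BJ)/def2-SVP, 25.9 kcal/mol at ωB97X-D/def2-TZVP and 26.5 kcal/mol at ωB97M-V/def2-TZVP. Each of these values can also be set against the level on which the structures were optimised, and that level is the reference for the three shifts that remain. The first alternative is a functional of the same name: going from B3LYP-D3(BJ)/def2-SVP to B3LYP/6-31G(d)//B3LYP-D3(BJ)/def2-SVP, in electronic energy in the gas phase, raises the barrier, counted from the reactant at its lowest located minimum, by 2.5 kcal/mol (this shift includes the effect of dropping the dispersion correction). Changing the functional at the same basis set is the next case: going from B3LYP-D3(BJ)/def2-SVP to PBE0-D3(BJ)/def2-SVP//B3LYP-D3(BJ)/def2-SVP, in electronic energy in the gas phase, raises the barrier, counted from the reactant at its lowest located minimum, by 5.6 kcal/mol. Finally, going from B3LYP-D3(BJ)/def2-SVP to ωB97X-D/def2-TZVP//B3LYP-D3(BJ)/def2-SVP, in electronic energy in the gas phase, raises the barrier, counted from the reactant at its lowest located minimum, by 12.1 kcal/mol.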